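`O=[C:1]1[O:8][C@H:9]2[CH:4]=[CH:10][C@:2]1(Cl)[C:6](C1CC1)=[CH:3]2`

C2-C1 and C9-O8 are the bonds to watch in `O=[C:1]1[O:8][C@H:9]2[CH:4]=[CH:10][C@:2]1(Cl)[C:6](C1CC1)=[CH:3]2>>O=[C:1]=[O:8].Cl[c:2]1[cH:10][cH:4][cH:9][cH:3][c:6]1C1CC1`.

The step drawn here, read from left to right, is a retro-Diels-Alder loss of carbon dioxide from the bicyclic adduct of a 2-pyrone and an alkyne.

What is the reactant? It is a bicyclic lactone, `O=[C:1]1[O:8][C@H:9]2[CH:4]=[CH:10][C@:2]1(Cl)[C:6](C1CC1)=[CH:3]2`, with C2 and C9 as its bridgeheads. Three bridges join these two atoms: the lactone link through C1 and O8, the alkene C10-C4, and the alkene C6-C3.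

What sits at the reacting atoms? C2 carries chlorine, C9 carries a hydrogen, and C1 is a carbonyl carbon with its own doubly bonded oxygen. C6, the neighbour of C2, carries a cyclopropyl group.

Which bonds are gone, and which are new? C2-C1 breaks and C9-O8 breaks, and the lactone bridge is cut at both of its ends. O8-C1 rises to a double bond. The product side shows no bond between two atoms that were unbonded in the reactant.

What stands on the product side? C1, O8 and the carbonyl oxygen make up carbon dioxide, `O=C=O`. C2, C10, C4, C9, C3 and C6 make up the benzene ring of the second product, `Clc1ccccc1C1CC1`.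

The energies are electronic, in the gas phase; one set of geometries, optimised at B3LYP-D3(BJ)/def2-SVP, serves both levels; reaction energies are differences between the separate, relaxed molecules of the two sides. This step's reaction energy reads -56.6 kcal/mol at B3LYP/def2-SVP and -50.3 kcal/mol at B3LYP-D3(BJ)/def2-SVP: a shift of +6.3 kcal/mol. Within the class, over 367 counted steps, the median shift is +5.7 kcal/mol and eight of ten fall between +5.4 kcal/mol and +6.4 kcal/mol; this step is among those counted and lies inside that span. For a further step of this class, the estimate of the reaction energy at B3LYP-D3(BJ)/def2-SVP is the value at B3LYP/def2-SVP plus 5.7 kcal/mol, with a margin of 0.7 kcal/mol, as far as that span reaches from the median; such a margin covers the move from one level to the other and says nothing of the error left at the second. Worked on this step, -56.6 kcal/mol plus 5.7 kcal/mol makes -50.9 kcal/mol, against -50.3 kcal/mol at B3LYP-D3(BJ)/def2-SVP, a gap of 0.6 kcal/mol, inside the margin.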